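`N[C:4](N)=[NH:6].C[NH:8][CH2:1]C`

The bonds at C4, N6, C1 and N8 are what has to be made and broken in `N[C:4](N)=[NH:6].C[NH:8][CH2:1]C>>C/[N:8]=[CH:1]/C.N[CH:4](N)[NH2:6]`. The steps classed with this one are steps that start from two molecules, taken from a public data set and computed anew; they share one pattern of bonds with it: a carbon-hydrogen bond forms, a hydrogen-nitrogen bond forms, a carbon-hydrogen bond breaks, a hydrogen-nitrogen bond breaks, a carbon-nitrogen single bond becomes a double bond and a carbon-nitrogen double bond becomes a single bond. The class takes in which changing bonds share an atom and leaves out all else in a structure; in size the members go up to 9 non-hydrogen atoms.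

In guanidine, C4 carries two amino groups and a double bond to N6, and N6 bears one hydrogen. In ethylmethylamine, N8 bears a methyl group, the hydrogen H8 and C1; C1 is the methylene carbon of the ethyl group, with a methyl group, H1 and one further hydrogen on it. Both molecules are neutral and open-chain as drawn. H1 passes from carbon to carbon: H1-C1 breaks and C4-H1 forms. H8 passes from nitrogen to nitrogen: H8-N8 breaks and N6-H8 forms. C1-N8 rises to a double bond and C4-N6 drops to a single bond. At the saddle point the reacting atoms C4, N6, H8, N8, C1 and H1 form a ring of six atoms. New on the product side are an imine, whose C1 bears a methyl group and one hydrogen and whose N8 bears a methyl group, and triaminomethane, whose C4 bears the former H1 and three amino groups, the one on N6 now holding the former H8.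

Geometries from B3LYP-D3(BJ)/def2-SVP; on them electronic energies in the gas phase, barriers from the separated molecules. This step's barrier reads 47.6 kcal/mol at B3LYP/def2-SVP and 40.9 kcal/mol at B3LYP-D3(BJ)/def2-SVP, a move by -6.7 kcal/mol. Among the 33 steps of its class computed alike the median move is -5.6 kcal/mol; between -6.7 kcal/mol and -4.8 kcal/mol lie eight of ten: this step lies at the lower edge of that span. What carries over to a next step computed alike is the barrier at B3LYP/def2-SVP plus the class's median, with an allowance of 1.1 kcal/mol, as an estimate of the barrier at B3LYP-D3(BJ)/def2-SVP: in the class itself that held for eight of ten or more of the steps. If nothing is added, this step's barrier at B3LYP/def2-SVP is 6.7 kcal/mol off the one at B3LYP-D3(BJ)/def2-SVP; with the median added the sum reads 42.0 kcal/mol and misses by 1.1 kcal/mol: within the allowance. This step is one of the 33 steps counted.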